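In `C/[CH:7]=[C:8]1\C[C:2](=[C:4]=O)O1>>C[CH:7]1[C:4](=O)[C:2]23C[C:8]21O3`, C2-C8 and C7-C4 have to be made while C2-C4 and C8-C7 become single bonds: how high is the barrier to that?

Two carbon-carbon bonds form and two carbon-carbon double bonds become single bonds: this step and the other members of its class, steps that start from one molecule, taken from a public data set and computed anew, share this pattern of bonds. In the steps of one class the same bonds change and the same ones share an atom; the members have at most 9 non-hydrogen atoms.

Let us start from the drawing of the reactant. It is a single molecule built on a four-membered ring of C2, a methylene carbon, C8 and an oxygen atom, and C2 and C8 are opposite corners of that ring, linked through the methylene carbon on one side and through the oxygen on the other. C2 carries a ketene unit: it is double-bonded to C4, and C4 is double-bonded to its own oxygen. C8 carries a double bond to C7, which lies outside the ring and bears one hydrogen and a methyl group. C2-C8 closes straight across the ring, and C7-C4 forms between the two carbons outside it. In the product, C2-C8 is shared by three new rings: a three-membered ring with the methylene carbon, a three-membered ring with the oxygen, and a four-membered ring through C4 and C7. C2 and C8 each bear four bonds and no hydrogen, C4 is the carbonyl carbon of a ketone, and C7 is a ring carbon with its hydrogen and methyl group.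

Counted from the minimum at the reactant end of the path: electronic energies, gas phase, geometries from B3LYP-D3(BJ)/def2-SVP throughout. 61.3 kcal/mol at M06-2X/def2-TZVP, 61.1 kcal/mol at ωB97M-V/def2-TZVP: this step's barrier moves by -0.2 kcal/mol between the two. That move has a median of -0.8 kcal/mol in its class (53 steps computed alike) and runs from -2.1 kcal/mol to +1.3 kcal/mol in eight of ten: this step lies inside that span. Here the allowance outweighs the class's median move, -0.8 kcal/mol; for a next step of this class computed alike, add the class's median to its barrier at M06-2X/def2-TZVP and allow 2.1 kcal/mol either way for the barrier at ωB97M-V/def2-TZVP: in the class itself that held for eight of ten or more of the steps. On this step itself the barrier at M06-2X/def2-TZVP lies 0.2 kcal/mol from the one at ωB97M-V/def2-TZVP; the median added brings it to 60.5 kcal/mol, 0.6 kcal/mol away: within the allowance; for this one step adding the median widens the miss. This step is one of the 53 steps counted.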